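A carbamoyl group changing seats: that was what the forecaster thought on seeing the two structures. I write them down before I go on. The reactant is `N=[C:8]=[CH:6][NH:7][C:1](N)=O`. The product is `[H]/N=[C:8]([C:1](N)=O)\[CH:6]=[N:7]\[H]`. I check the bonds myself. C1 is the carbonyl carbon, and in the reactant it is bonded to N7. N7 is bonded to C6, and C6 is bonded to C8. In the product C1 is bonded to C8. So C1-N7 breaks and C1-C8 forms. C8-C6 drops to a single bond. C6-N7 rises to a double bond. The reacting atoms C1, N7, C6 and C8 form a ring of four atoms at the transition state. Good. That is what the drawings give me.

Now the forecaster's reasoning, step by step. The forecaster reasoned that C8 would act as the nucleophilic partner and C1 as the electrophilic one. It reasoned that the amino group on C1 would steady positive character there during the transfer. That should make the shift easier than a bare migration of this kind. Against this, the forecaster expected a price for the tight four-membered ring and for bending the cumulated unit. From these two sides the forecaster guessed its barrier. For the geometry, the forecaster thought that both partial bonds would be stretched to like extents in so tight a ring. The forecaster concluded that the transition state would be central.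

I turn to the calculation. I take the geometry of the saddle point before anything else. The calculation gives C1-N7 at 1.61 Å and C1-C8 at 2.05 Å at the transition state. I need a convention for the next numbers: the bond orders are of Wiberg's kind, in the IAO basis and the charges are IAO charges, at B3LYP-D3(BJ)/def2-SVP on the data set's geometries. The calculation then gives C1-N7 with a bond order of 0.70 at the transition state and C1-C8 with a bond order of 0.38. The two bonds of the ring that change order come next, and the calculation gives C8-C6 with a bond order of 1.24 and C6-N7 with a bond order of 1.58. On how much of each change is made: C1-N7 has made 37% of its change in bond order, and C1-C8 has made 40% of its change in bond order. For the pair as a whole, on average the two forming and breaking bonds stand at 39% of their change in bond order. The charges I want are those of the migrating carbon and its two partners. The calculation gives C1 with a charge of 0.45 e, C8 with a charge of -0.03 e and N7 with a charge of -0.24 e.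

Now the energies, and a convention goes in front: unless something else is named, an energy here is an electronic energy at B3LYP-D3/TZVP in the gas phase, and a barrier is counted from the reactant as the data set optimised it on its own. The RGD1 data set gives the energies, at B3LYP-D3/TZVP; ours, on the set's geometries, are the bond orders and charges, at B3LYP-D3(BJ)/def2-SVP; the set assigned the saddle point to this reaction with a trained classifier, and it reports no path followed from it at a DFT level. The data set lists this step in the opposite direction: the side told here as the reactant is the one that it lists as the product, and the barrier told here is counted from the data set's own energies of the saddle point and of that side. How high is the climb? The calculation gives a barrier in electronic energy at B3LYP-D3/TZVP in the gas phase (above the reactant as the data set optimised it on its own) that comes to 64.4 kcal/mol. What separates the two sides? The calculation gives a reaction energy in electronic energy at B3LYP-D3/TZVP in the gas phase (between the molecules of the two sides, each as the data set optimised it on its own) that comes to -4.0 kcal/mol. And the way back? For that the calculation gives a reverse barrier in electronic energy at B3LYP-D3/TZVP in the gas phase (above the product as the data set optimised it on its own) that comes to 68.4 kcal/mol.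

I go through the items one at a time. On the barrier: the blind forecast of 32.0 kcal/mol for the barrier in electronic energy at B3LYP-D3/TZVP in the gas phase (above the reactant as the data set optimised it on its own) lies 32.4 kcal/mol under the calculated value. On the breaking bond: the blind forecast of 1.85 Å for C1-N7 at the transition state is 0.24 Å longer than the calculated value. On the forming bond: the forecast of 2.05 Å for C1-C8 is exactly the calculated value and counts as a hit. On the look of the saddle point: the blind forecast that the transition state would be central does not hold: this is an early transition state.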